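Structures first: `C1N(C(=O)c2c3nnn(c(=O)n3cn2)[CH2:4]CCl)CCCC1.c1cc2C([N:1]([O:3])C(=O)c2cc1)=O>>c12c(C(=O)N3CCCCC3)ncn2c(=O)n([CH:4]CCl)nn1.C1(=O)c2ccccc2C(=O)[N:1]1[OH:3]`. On the left the substrate carries a chloroethyl chain on a ring nitrogen. C4 is the chain carbon bonded to that nitrogen, and it bears H4. The phthalimide oxyl has its radical oxygen O3 bonded to N1. On the right the former H4 sits on O3 and C4 is left as a carbon radical. So H4-O3 forms and C4-H4 breaks.

This is a hydrogen atom transfer to the phthalimide N-oxyl radical.

The forecaster was given the structures, the changing bonds, the method and what was asked, but no number. The forecaster mistakenly reasoned that the two carbonyl groups would stabilise the oxyl radical, when in fact they destabilise it by competing for its nitrogen's lone pair. That supposed stabilisation should leave the new oxygen-hydrogen bond somewhat weaker than the carbon-hydrogen bond being broken. The forecaster expected the lone pair of the nitrogen on C4 to give the new radical modest help. That pair should be tied up in the electron-poor ring. The forecaster expected the chloromethyl group to withdraw further electron density and give little stabilisation. The forecaster concluded that the step would be endothermic.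

The forecaster argued that polar effects would work against the step as well. An electrophilic oxyl radical should prefer hydridic hydrogens. The forecaster thought this hydrogen would sit on a carbon made electron-poor by the heterocycle and the chlorine. The transition state should then gain little charge-transfer stabilisation. The forecaster reasoned that contacts between the two partners would be partly given up at the transition state, which would add to the barrier. The barrier should therefore exceed that of an ordinary amide-type position. The forecaster expected a slightly late transition state because the step should be endothermic. The hydrogen should sit past the midpoint between carbon and oxygen.

Now the calculation. Geometries and energies come from OrbMol v2, a neural network potential. The potential approximates ωB97M-V/def2-TZVPD. A small network taught on like steps at the potential's target DFT level adjusted the electronic energies and left the geometries unchanged. For the numbers in these notes, numbers mean gas-phase electronic energy, counted from the complex of both partners.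

The climb for this hydrogen comes out as a barrier of 26.1 kcal/mol. The blind guess of 19.0 kcal/mol for the barrier lay 7.1 kcal/mol too low. The step as drawn carries an energy of reaction of 14.9 kcal/mol, from the first minimum to the last, the products staying together as one complex. A single arrangement and conformer of the partners was followed, and a lower one may exist.

On to the geometry. The partner's own nitrogen-oxygen bond comes in at N1-O3 at 1.25 Å at the start of the path, N1-O3 at 1.33 Å in the transition structure and N1-O3 at 1.36 Å at the path's product end.

For the bond that breaks, the calculation gives a C4-H4 separation of 1.09 Å in the path's first minimum and C4-H4 at 1.36 Å in the transition structure. The forecast of 1.33 Å for C4-H4 was 0.03 Å too short.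

The bond that forms comes out with H4-O3 at 0.97 Å in the path's last minimum and H4-O3 at 1.17 Å at the transition state. The forecast of 1.18 Å for H4-O3 proved 0.01 Å too long. Electronic energies contain no zero-point energy, while a hydrogen moves in this step.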